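I start from the drawing: `C[c:1]1nc[cH:3][n:5][n:6]1.COc1ccc([C:4]#[CH:7])cc1>>COc1ccc(-[c:4]2[c:1](C)nc[cH:3][cH:7]2)cc1.[N:5]#[N:6]`. A methyl group sits on C1, and C1 is bonded to N6 and to the unlabelled ring nitrogen. C3 carries a hydrogen and is bonded to N5. On the alkyne, C4 carries a para-methoxyphenyl group and C7 carries a hydrogen. I pair the atoms up. C1-C4 forms and C3-C7 forms. C1-N6 breaks and N5-C3 breaks. N5 and N6 leave as dinitrogen. The product keeps a six-membered ring with one nitrogen in it, and the methyl group and the aryl group stand on neighbouring ring carbons.

The step drawn here, read from left to right, is a Diels-Alder reaction of a triazine or pyridazine with an alkyne in which dinitrogen leaves in the same kinetic step. From the saddle point the path followed at this level leads down to the aromatic ring and dinitrogen and passes the bicyclic adduct's geometry without stopping at a minimum.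

So there is one saddle point to ask about. How high is it? In which kind of energy do I quote it, and from which zero? I settle the convention now. Unless something else is named, an energy here is an electronic energy at ωB97M-V/def2-TZVP on geometries from B3LYP-D3(BJ)/def2-SVP in the gas phase and a barrier is counted from the separated molecules.

I take the bare number. The calculation gives a barrier of 24.7 kcal/mol in electronic energy above the separated molecules at ωB97M-V/def2-TZVP//B3LYP-D3(BJ)/def2-SVP in the gas phase. Zero-point energy comes next, and with it I write down a barrier of 25.3 kcal/mol in electronic energy with zero-point energy above the separated molecules at ωB97M-V/def2-TZVP//B3LYP-D3(BJ)/def2-SVP in the gas phase. Then I go to enthalpy and note a barrier of 24.9 kcal/mol in enthalpy above the separated molecules at ωB97M-V/def2-TZVP//B3LYP-D3(BJ)/def2-SVP in the gas phase.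

The free energy of activation is the difference in Gibbs free energy between the saddle point and the starting state, at a stated temperature and standard state. The same saddle point has a barrier of 38.5 kcal/mol in free energy (harmonic, 1 atm) above the separated molecules at ωB97M-V/def2-TZVP//B3LYP-D3(BJ)/def2-SVP in the gas phase. The treatment of the low modes is my next stop, and there I find a barrier of 39.4 kcal/mol in free energy (low modes after Grimme, 1 atm) above the separated molecules at ωB97M-V/def2-TZVP//B3LYP-D3(BJ)/def2-SVP in the gas phase. The standard state is the last choice on this line. With the low modes treated as before, I write a barrier of 37.5 kcal/mol in free energy (low modes after Grimme, 1 M) above the separated molecules at ωB97M-V/def2-TZVP//B3LYP-D3(BJ)/def2-SVP in the gas phase. The harmonic treatment comes to a barrier of 36.6 kcal/mol in free energy (harmonic, 1 M) above the separated molecules at ωB97M-V/def2-TZVP//B3LYP-D3(BJ)/def2-SVP in the gas phase.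

From where am I counting? So far, from the separated molecules. The two partners also form a complex, and that is a second zero. From it I get a barrier of 30.3 kcal/mol in electronic energy above the complex of the two partners at ωB97M-V/def2-TZVP//B3LYP-D3(BJ)/def2-SVP in the gas phase. In free energy the same zero gives a barrier of 33.1 kcal/mol in free energy (harmonic, 1 atm) above the complex of the two partners at ωB97M-V/def2-TZVP//B3LYP-D3(BJ)/def2-SVP in the gas phase. I check how far apart the two zeros lie. Counted from the complex of the two partners the barrier in electronic energy at B3LYP-D3(BJ)/def2-SVP in the gas phase is 7.3 kcal/mol higher than counted from the separated molecules. The depth of the complex is no sharp number here: in a double-zeta basis close partners borrow each other's basis functions, and that lowers both the complex and the transition state by a few kcal/mol against the separated molecules.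

Now I go to where the step leads. The step shows a reaction energy of -90.7 kcal/mol in electronic energy between the minima at the two ends of the path at B3LYP-D3(BJ)/def2-SVP in the gas phase. The step has a reaction energy of -94.2 kcal/mol in electronic energy between the minima at the two ends of the path at ωB97M-V/def2-TZVP//B3LYP-D3(BJ)/def2-SVP in the gas phase.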